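Faced with `CC[N:9]=[N+:8]=[N-:5].Clc1ccc([C:3]#[CH:1])cc1>>CC[n:9]1[n:8][n:5][c:3](-c2ccc(Cl)cc2)[cH:1]1`, the forecaster reasoned that the azide unit would add across the triple bond and close a five-membered ring.

As drawn, from left to right, this step is a 1,3-dipolar cycloaddition of an azide to an alkyne.

Partner A is `CC[N:9]=[N+:8]=[N-:5]`, which bears N5, N8 and N9, and partner B is `[CH:1]#[C:3]c1ccc(Cl)cc1`, which bears C1 and C3.

What do the drawn structures fix? N8 is the central nitrogen of the azide, with N9 at the end that carries the ethyl group and N5 at the free end. C3 carries the chlorophenyl group, and C1 is the terminal carbon with its hydrogen. Two new bonds form, N9-C1 and N5-C3. In the product, N9, N8 and N5 stand in a row within a five-membered ring that C3 and C1 complete, with the ethyl group still on N9 and the chlorophenyl group still on C3.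

Which of the two new bonds would be the shorter one at the saddle point? The forecaster mistook the ethyl-bearing N9 for the electrophilic end of the dipole, which in an azide is the terminal nitrogen. It likewise mistook the terminal N5 for the nucleophilic end, which in an azide is the substituted nitrogen. The forecaster expected the small terminal carbon C1 to come close to N9, while the conjugated C3 should stay back from N5. It expected N9-C1 to be the shorter forming bond and N5-C3 the longer one, and it guessed a definite length for each.

How high would the climb be? The forecaster judged the aryl alkyne mildly electron-poor and the alkyl azide unactivated. It argued that the azide would have to bend and the triple bond would have to distort before any bonding energy came back. The forecaster concluded that this cost should fix the height of the electronic barrier.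

Where on the path would the saddle point lie? The forecaster reasoned that forming the ring should release a great deal of energy. It concluded that the transition state should be early, with both forming bonds still long and the alkyne only slightly bent.

What kind of path does the calculation hold? The path has a single stage, and its saddle point has a single imaginary frequency of 418i cm-1. N9-C1 makes up 46% of the stretching of the two forming bonds in the imaginary mode, and N5-C3 makes up 54% of the stretching of the two forming bonds in the imaginary mode.

And the lengths of the new bonds? The optimised structure has N9-C1 at 2.14 Å at the transition state; the forecast of 2.17 Å for N9-C1 turned out 0.03 Å too long, which counts as a hit. Across the ring from it lies N5-C3 at 2.28 Å; the forecast of 2.30 Å for N5-C3 turned out 0.02 Å too long, which counts as a hit. The finished ring has N9-C1 at 1.36 Å at the product end of the path and N5-C3 at 1.37 Å.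

How far have the bonds come at the saddle point? By bond order is meant the Wiberg bond order in the IAO basis, by charge the IAO charge, at B3LYP-D3(BJ)/def2-SVP. The new bonds show an N9-C1 bond order of 0.30 at the transition state and an N5-C3 bond order of 0.26. Within the two partners the calculation has an N9-N8 bond order of 1.46, an N8-N5 bond order of 2.14 and a C1-C3 bond order of 2.49. N9-C1 stands at 23% of its change in bond order, and N5-C3 stands at 20% of its change in bond order. N9-C1 and N5-C3 are about equally far along at the transition state. On average the two forming bonds stand at 21% of their change in bond order at the transition state, and the blind forecast that the transition state would be early holds: the saddle point is early.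

What remains is the energy. For the energies, the setting, unless another is named: electronic energy, ωB97M-V/def2-TZVP//B3LYP-D3(BJ)/def2-SVP, the gas phase, with a barrier measured from the separated molecules. Across the arrow as drawn lies a -76.2 kcal/mol reaction energy at ωB97M-V/def2-TZVP//B3LYP-D3(BJ)/def2-SVP in the gas phase, in electronic energy, between the separate, relaxed molecules of the two sides. The cost of reaching the saddle point begins with 17.0 kcal/mol of electronic energy to distort partner A into its transition-state shape at B3LYP-D3(BJ)/def2-SVP in the gas phase. Beside it stands 9.4 kcal/mol of electronic energy to distort partner B into its transition-state shape at B3LYP-D3(BJ)/def2-SVP in the gas phase. Against these costs the calculation sets an electronic interaction energy of -12.0 kcal/mol between the two distorted partners at the transition state at B3LYP-D3(BJ)/def2-SVP in the gas phase. The height of the saddle point comes out as a 14.5 kcal/mol barrier at B3LYP-D3(BJ)/def2-SVP in the gas phase, in electronic energy, above the separated molecules. The other height in the calculation is a 19.9 kcal/mol barrier at ωB97M-V/def2-TZVP//B3LYP-D3(BJ)/def2-SVP in the gas phase, in electronic energy, above the separated molecules, and the blind forecast of 25.5 kcal/mol for the barrier in electronic energy above the separated molecules at ωB97M-V/def2-TZVP//B3LYP-D3(BJ)/def2-SVP in the gas phase turned out 5.6 kcal/mol too high.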